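`CCC[C:6]1=[CH:9][C@@H:3](C)[O:8][C:5](=O)[CH2:7]1`

A propyl group on C6 and a methyl group on C3 are the two carbon substituents on the ring of this step: `CCC[C:6]1=[CH:9][C@@H:3](C)[O:8][C:5](=O)[CH2:7]1>>CCC[C:6](/[CH:9]=[CH:3]/C)=[CH2:7].O=[C:5]=[O:8]`. The step drawn here, read from left to right, is a retro-hetero-Diels-Alder loss of carbon dioxide from a 3,6-dihydro-2-pyranone to a diene. The reactant `CCC[C:6]1=[CH:9][C@@H:3](C)[O:8][C:5](=O)[CH2:7]1` is a six-membered cyclic ester whose ring runs C6, C9, C3, O8, C5, C7 and back to C6. The ring's carbon-carbon double bond joins C6 and C9; C6 bears the propyl group and C9 bears one hydrogen. C3, the stereocentre, bears a hydrogen and the methyl group and is bonded to the ring oxygen O8. O8 links C3 to the carbonyl carbon C5, which also bears the exocyclic carbonyl oxygen. C7 is a methylene group bridging C5 and C6, placed between the carbonyl carbon on one side and the alkene carbon on the other. Beyond the propyl and methyl groups, the ring carries only hydrogens and the carbonyl oxygen. Two ring bonds break in this step: C7-C5 and C3-O8. The unit made of C5, O8 and the carbonyl oxygen leaves as carbon dioxide `O=[C:5]=[O:8]`, and O8-C5 rises to a double bond. Within the carbon chain that remains, C7-C6 rises to a double bond, C9-C3 rises to a double bond, and C6-C9 drops to a single bond. The open-chain diene `[CH2:7]=[C:6](/[CH:9]=[CH:3]/C)CCC` has C7 as a terminal methylene, and C3 bears a hydrogen and the methyl group, drawn trans to C6 across the new double bond. Electronic energies in the gas phase, barriers from the reactant at its lowest located minimum; both levels on geometries from B3LYP-D3(BJ)/def2-SVP. -1.5 kcal/mol: by so much this step's barrier moves from M06-2X/def2-TZVP, 40.1 kcal/mol, to ωB97M-V/def2-TZVP, 38.6 kcal/mol. The class's own record, 476 steps computed alike: a median move of -1.4 kcal/mol, eight of ten from -1.8 kcal/mol to -0.9 kcal/mol: this step lies inside that span. The barrier at M06-2X/def2-TZVP with the class's median added came within 0.5 kcal/mol of the barrier at ωB97M-V/def2-TZVP in eight of ten or more of these steps: allow for as much on a next step of the class. Tried on this step: 38.7 kcal/mol expected, 38.6 kcal/mol found at ωB97M-V/def2-TZVP: off by 0.1 kcal/mol, inside the allowance.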